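How far along its path does the saddle point of this azide and alkyne step lie, and does the step go with others of its kind?

Let's begin at the reactant end of the path, where no bond has started to change. Two molecules stand there. One is the azide `N#CC[N:1]=[N+:6]=[N-:8]`, with a chain of three nitrogens: N1 is the nitrogen bonded to carbon, N6 is the middle one with the formal positive charge, and N8 is the terminal one with the formal negative charge. The other is the alkyne `CC[C:3]#[C:7]C(=O)OC`, whose triple bond joins C3 and C7. At the other end of the path stands `CC[c:3]1[n:8][n:6][n:1](CC#N)[c:7]1C(=O)OC`. The step drawn here, read from left to right, is a 1,3-dipolar cycloaddition of an azide to an alkyne.

Now let's take the reacting atoms one at a time, as you would with the drawing in front of you. N1 carries a cyanomethyl group: a methylene carbon sits on N1, and the cyano group sits on that methylene carbon. N6 and N8 carry no group at all. On the alkyne, C3 carries an ethyl group, attached through its methylene carbon. C7 carries a methyl ester group, attached through its carbonyl carbon.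

Next, let's see which atoms are joined. N1-C7 is a new bond, from the substituted nitrogen to the carbon with the ester group. N8-C3 is the other new bond, from the terminal nitrogen to the carbon with the ethyl group. C3 and C7 stay bonded to each other, and so do N6 and N8, so no bond breaks in this step. C7-C3, a triple bond in the alkyne, is drawn as a ring bond in the product. N6-N8, a double bond in the azide, is drawn as a ring bond there too.

The product has a five-membered ring of three nitrogens and two carbons. Going round that ring from C3, you pass N8, N6, N1 and C7, then return to C3. The cyanomethyl group stays on N1, the methyl ester group on C7 and the ethyl group on C3, so the ester group stands between the other two groups on the ring.

Counted from the complex of the two partners, the energies are electronic, at B3LYP-D3(BJ)/def2-SVP in the gas phase; how far a bond has come is measured by the share made of its change in Wiberg bond order from end to end of the path. 20.8 kcal/mol is the barrier, -70.0 kcal/mol the reaction energy. The saddle point in numbers: N1-C7 2.20 Å (bond order 0.25) and N8-C3 2.12 Å (bond order 0.32). There the two forming bonds have come 22% of their way on the mean; in its class, 145 steps computed alike, the median is 22% and eight of ten lie between 21% and 24%: this step lies at that median. These steps split at their median reaction energy, -66.6 kcal/mol: the more downhill half has its saddle points at a median of 21%, the other half at 22%: within a point of each other: in this class the two halves do not part; this step is of the more downhill half. Three classes, computed alike and ordered by their median reaction energies, each with that median and, behind it, the median of how far the bonds have come at its saddle points: this step's own class, 145 steps: -66.6 kcal/mol, 22%; 2,117 steps of the kind a Claisen-type [3,3]-sigmatropic rearrangement of an allyl vinyl or allyl aryl ether, sulfide or amine: -16.3 kcal/mol, 44%; 409 steps of the kind a retro-hetero-Diels-Alder loss of carbon dioxide from a 3,6-dihydro-2-pyranone to a diene: -0.4 kcal/mol, 53%. On a next step of this step's class allow for 2 points to either side of the class's median: eight of ten or more of its steps lie within that.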